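`O=[C:8]([CH:7]=[N+:6]=[N-:2])[CH2:9]CC1CCCC1`

C9-C7 has to be made, and C9-C8 and C7-N6 have to be broken, in the reaction `O=[C:8]([CH:7]=[N+:6]=[N-:2])[CH2:9]CC1CCCC1>>[N:2]#[N:6].O=[C:8]=[CH:7][CH2:9]CC1CCCC1`. The step drawn here, read from left to right, is a Wolff rearrangement.

The reactant `[N-:2]=[N+:6]=[CH:7][C:8](=O)[CH2:9]CC1CCCC1` is a diazo ketone. C8 is the carbonyl carbon: it carries the oxygen by a double bond, and its two carbon neighbours are C7 and C9. C7 is the diazo carbon. It bears one hydrogen and is doubly bonded to N6, and N6 is doubly bonded to the end nitrogen N2. As drawn, N6 has a formal plus charge and N2 a formal minus charge, so the molecule is neutral overall. C9 is a methylene carbon with two hydrogens. Its other neighbour is a second methylene, unlabelled, and that one carries a cyclopentane ring of five carbons. No bond of that methylene or of the ring changes in this step.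

In the step, the carbon chain changes its point of attachment. C9 leaves C8 and ends on the neighbouring carbon C7, and C7 gives up its nitrogen. N6 and N2 depart as `[N:2]#[N:6]`, and N6-N2 rises to a triple bond. The other product, `O=[C:8]=[CH:7][CH2:9]CC1CCCC1`, is a ketene: C8-C7 rises to a double bond, so C8 bears two double bonds, one to oxygen and one to C7. C7 now bears its hydrogen and C9.

Both barriers are electronic energies in the gas phase, counted from the reactant at its lowest located minimum, on geometries from B3LYP-D3(BJ)/def2-SVP. At B3LYP-D3(BJ)/def2-SVP this step's barrier is 43.0 kcal/mol, at B3LYP-D3(BJ)/def2-TZVP 37.9 kcal/mol: a move by -5.1 kcal/mol. Eight of ten of the 101 steps of its class computed alike show a move between -6.2 kcal/mol and -4.9 kcal/mol, with a median of -5.7 kcal/mol: this step lies inside that span. Add the class's median to a barrier at B3LYP-D3(BJ)/def2-SVP: in eight of ten or more of these steps the sum lay within 0.8 kcal/mol of the barrier at B3LYP-D3(BJ)/def2-TZVP; on a next step of the class allow for as much. This step's own sum, 37.3 kcal/mol, misses its barrier at B3LYP-D3(BJ)/def2-TZVP by 0.6 kcal/mol: within the allowance; taken as it is, the barrier at B3LYP-D3(BJ)/def2-SVP misses that at B3LYP-D3(BJ)/def2-TZVP by 5.1 kcal/mol; this step is itself among the 101 steps counted.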